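`C/[N+:1]([CH2-:9])=[CH:3]\C#N.FC(F)(F)C(F)(F)[CH:6]=[CH2:7]>>C[N:1]1[CH2:9][C@@H:6](C(F)(F)C(F)(F)F)[CH2:7][C@H:3]1C#N`

`C/[N+:1]([CH2-:9])=[CH:3]\C#N.CC(C)(C)[CH:6]=[CH2:7]>>CC(C)(C)[C@@H:6]1[CH2:9][N:1](C)[C@H:3](C#N)[CH2:7]1`

One class holds both reactions shown: taken from left to right as drawn, either one is a 1,3-dipolar cycloaddition of an azomethine ylide to an alkene.

One group swapped, and that is the whole change between the two: C6 carries a pentafluoroethyl group in the pentafluoroethyl member and a tert-butyl group in the tert-butyl member. Left-hand side of each reaction: two separate molecules. One is the azomethine ylide, the same in both members, with C9, N1 and C3 in a row. It has a methyl group on N1, a cyano group on C3, a formal negative charge on the methylene carbon C9, a formal positive charge on N1, and a double bond drawn between N1 and C3. The other is the alkene, with C6 double-bonded to the terminal methylene carbon C7. Right-hand side: one molecule, a five-membered ring of N1, C9, C6, C7 and C3, with no formal charges. Two new bonds form in both members, C3-C7 and C9-C6, and they close the ring. C7-C6 drops to a single bond. The double bond from the nitrogen to the carbon with the cyano group is a single bond on the right-hand side. No pair of atoms bonded on the left-hand side has lost its bond on the right-hand side. The changed group stands directly on C6, an atom whose bonds change, on both sides: on the left-hand side on an alkene carbon, on the right-hand side on a ring carbon bonded to C9 and C7. C7, one end of C3-C7, is the neighbour of C6.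

The four numbers rest on the structures optimised at B3LYP-D3(BJ)/def2-SVP; right-hand side less left-hand side, taken between the separate, relaxed molecules of the two sides: that is either member's reaction energy; neither the kind of energy nor the medium changes: each number is an electronic reaction energy in the gas phase; a difference of 1.0 kcal/mol or less is too close to call; above that, the lower reaction energy is the more negative or less positive one.

The pentafluoroethyl member's reaction energy at B3LYP/def2-SVP amounts to -53.3 kcal/mol, the tert-butyl member's to -48.4 kcal/mol, so that the pentafluoroethyl member lies 4.9 kcal/mol lower.

At B3LYP-D3(BJ)/def2-SVP the pentafluoroethyl member shows a reaction energy of -60.9 kcal/mol, the tert-butyl member one of -57.8 kcal/mol; the pentafluoroethyl member's reaction energy is the lower of the two, by 3.1 kcal/mol.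

On paper, the tert-butyl member's reaction forwards and the pentafluoroethyl member's backwards add up to an exchange, whose energy is the tert-butyl member's reaction energy less the pentafluoroethyl member's.

Putting B3LYP-D3(BJ)/def2-SVP in place of B3LYP/def2-SVP shifts the pentafluoroethyl member's reaction energy by -7.6 kcal/mol and the tert-butyl member's by -9.4 kcal/mol: the difference goes from +4.9 kcal/mol to +3.1 kcal/mol, a change of 1.8 kcal/mol.

Within the class (381 counted pairs from 354 reactions), the median sizes are 7.8 kcal/mol for the shift of a reaction energy and 0.7 kcal/mol for the change of a difference; in eight pairs out of ten the change stays at 1.3 kcal/mol or less; for the 302 pairs that can be ranked at B3LYP/def2-SVP, the ranking at B3LYP-D3(BJ)/def2-SVP is the same in 269, reversed in 2 and too close to call in 31; this pair is part of that count.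

In the case of one more pair from this class, the difference at B3LYP/def2-SVP is kept as the estimate at B3LYP-D3(BJ)/def2-SVP, with 1.3 kcal/mol either way covering eight cases out of ten; in 269 of the 302 ranked pairs the lower member stays the same; one reaction energy alone shifts by 7.8 kcal/mol in the median, at least double the 0.7 kcal/mol of a difference; agreement between the two settings is counted; the accuracy of either level is a separate matter.

This pair: a change of 1.8 kcal/mol in the difference, outside the 1.3 kcal/mol that covers eight pairs in ten; and the pentafluoroethyl member keeps the lower reaction energy from B3LYP/def2-SVP to B3LYP-D3(BJ)/def2-SVP.

How often such an estimate holds was counted on some computed cases of the class; for further cases it may hold less often.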